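`c1ccc([C:4]#[N+:3][CH2-:1])cc1.O=C[CH:8]=[CH2:2]>>O=C[C@@H:8]1[CH2:1][N:3]=[C:4](c2ccccc2)[CH2:2]1`

`c1ccc([C:4]#[N+:3][CH2-:1])cc1.N#CC[CH:8]=[CH2:2]>>N#CC[C@H:8]1[CH2:1][N:3]=[C:4](c2ccccc2)[CH2:2]1`

The pair shown is made of two reactions of a single class: each time, from left to right as drawn, a 1,3-dipolar cycloaddition of a nitrile ylide to an alkene.

The formyl member and the cyanomethyl member share one left-hand molecule, a nitrile ylide with N3 between C4 and C1, a phenyl ring on C4, a positive formal charge on N3 and a negative one on C1. Beside it, each left-hand side has an alkene whose terminal carbon C2 is double-bonded to C8. Each right-hand side is a single molecule with a five-membered ring of the atoms C8, C1, N3, C4 and C2. Two bonds stand there that the left-hand side lacks: C4-C2 and C1-C8 form. C2-C8 drops to a single bond, the carbon-nitrogen triple bond of the ylide appears in the ring as a double bond, and the formal charges are gone. The one group that changes is the group on C8: a formyl group in the formyl member, a cyanomethyl group in the cyanomethyl member. On both sides it sits directly on an atom whose bonds change: on the left on the alkene carbon C8, on the right on the ring carbon C8 between C1 and C2. No bond of the group itself forms or breaks. In the formyl member the carbonyl carbon is bonded to C8; in the cyanomethyl member a methylene carbon stands between C8 and the cyano group.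

Either member's reaction energy is a difference between the separate, relaxed molecules of the two sides: right-hand side less left-hand side; two reaction energies within 1.0 kcal/mol of each other are too close to call; otherwise the more negative one is named as the lower; the same structures, those optimised in the gas phase, are used in both media; the level B3LYP-D3(BJ)/def2-SVP and electronic energy are common to the four reaction energies.

In the gas phase the reaction energy of the formyl member is -70.7 kcal/mol and that of the cyanomethyl member -73.8 kcal/mol: the cyanomethyl member is lower in reaction energy by 3.1 kcal/mol.

In a conductor-like polarizable continuum model of acetonitrile, -70.1 kcal/mol is computed as the reaction energy of the formyl member, -73.6 kcal/mol as that of the cyanomethyl member; the two differ by 3.5 kcal/mol, with the cyanomethyl member the lower.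

On paper, the cyanomethyl member's reaction forwards and the formyl member's backwards add up to an exchange, whose energy is the cyanomethyl member's reaction energy less the formyl member's.

The formyl member's reaction energy shifts by +0.6 kcal/mol between the gas phase and the conductor-like model of acetonitrile; the cyanomethyl member's shifts by +0.2 kcal/mol; the difference was -3.1 kcal/mol and becomes -3.5 kcal/mol: a change of 0.4 kcal/mol.

From 315 reactions of this class 328 pairs were formed and counted: by size, reaction energies shift by 0.5 kcal/mol in the median and differences change by 0.4 kcal/mol; eight in ten differences change by no more than 0.7 kcal/mol; a lower member can be named in the gas phase in 225 pairs: in the conductor-like model of acetonitrile the same member is lower in 216, the other in none, and the call is too close in 9; this pair is one of the pairs counted for the class.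

If a further pair from the class is to be judged, carry the difference in the gas phase over unchanged; eight times out of ten the difference in the conductor-like model of acetonitrile lies within 0.7 kcal/mol of that; the lower member stays the lower in 216 of 225 pairs that can be ranked; single reaction energies are shifted more, but less than twice as much: 0.5 kcal/mol against 0.4 kcal/mol in the median; what is measured is the change of medium, not the error of the continuum model.

Held against that rule, this pair's difference changes by 0.4 kcal/mol, within the rule's 0.7 kcal/mol; and the cyanomethyl member keeps the lower reaction energy from the gas phase to the conductor-like model of acetonitrile.

How often such an estimate holds was counted on some computed cases of the class; for further cases it may hold less often.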